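Let us start at the board with the reaction as drawn: `C/[N+:6]([O-:5])=[CH:8]/C1CC1.C/[CH:9]=[CH:4]\C=O>>C[N:6]1[O:5][C@@H:9](C)[C@@H:4](C=O)[C@H:8]1C1CC1`. Look at who sits where. N6 carries a methyl group and O5. C8 carries a cyclopropyl group and a hydrogen. On the other partner, C4 carries the formyl group and C9 carries a methyl group. As drawn, from left to right, this step is a 1,3-dipolar cycloaddition of a nitrone to an alkene. Two new bonds form, C8-C4 and O5-C9. C8-N6 drops to a single bond, and C4-C9 drops to a single bond. The product holds a five-membered ring of three carbons, one nitrogen and one oxygen. We follow the exo path, with the formyl group s-trans to the reacting C4-C9 double bond.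

How high is the climb? The forecaster pictured one concerted step. The forecaster reasoned that the formyl group would bring the barrier below that of a plain alkene. It expected the methyl group on C9 to raise the barrier slightly. The cyclopropyl group on C8 should add a small cost as well. For the reaction energy, the forecaster reasoned that two pi bonds would give way to two sigma bonds and that the charge separation of the nitrone would disappear. It expected the conjugation lost at the aldehyde and the price of the new ring to temper that gain.

Now we fix our convention: unless the sentence names something else, read every energy as electronic energy at ωB97M-V/def2-TZVP on geometries from B3LYP-D3(BJ)/def2-SVP in the gas phase and every barrier as measured from the separated molecules. The calculation gives a 7.4 kcal/mol barrier at ωB97M-V/def2-TZVP//B3LYP-D3(BJ)/def2-SVP in the gas phase, in electronic energy, above the separated molecules. The blind forecast of 15.0 kcal/mol for the barrier in electronic energy above the separated molecules at ωB97M-V/def2-TZVP//B3LYP-D3(BJ)/def2-SVP in the gas phase came out 7.6 kcal/mol too high.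

That is one saddle point, and we can quote it in several kinds of energy. Let us climb the ladder of kinds one rung at a time. Zero-point energy is the vibrational energy that a molecule keeps even in its lowest vibrational state. The first rung is a 9.1 kcal/mol barrier at ωB97M-V/def2-TZVP//B3LYP-D3(BJ)/def2-SVP in the gas phase, in electronic energy with zero-point energy, above the separated molecules. Next we write an 8.3 kcal/mol barrier at ωB97M-V/def2-TZVP//B3LYP-D3(BJ)/def2-SVP in the gas phase, in enthalpy, above the separated molecules. Then comes a 23.1 kcal/mol barrier at ωB97M-V/def2-TZVP//B3LYP-D3(BJ)/def2-SVP in the gas phase, in free energy (harmonic, 1 atm), above the separated molecules. Low modes get their own treatment in a 23.1 kcal/mol barrier at ωB97M-V/def2-TZVP//B3LYP-D3(BJ)/def2-SVP in the gas phase, in free energy (low modes after Grimme, 1 atm), above the separated molecules. Changing the standard state brings us to a 21.3 kcal/mol barrier at ωB97M-V/def2-TZVP//B3LYP-D3(BJ)/def2-SVP in the gas phase, in free energy (low modes after Grimme, 1 M), above the separated molecules. Its harmonic partner is a 21.2 kcal/mol barrier at ωB97M-V/def2-TZVP//B3LYP-D3(BJ)/def2-SVP in the gas phase, in free energy (harmonic, 1 M), above the separated molecules.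

From where do we count? On the bare electronic rung, we now write a 16.4 kcal/mol barrier at ωB97M-V/def2-TZVP//B3LYP-D3(BJ)/def2-SVP in the gas phase, in electronic energy, above the complex of the two partners. On the rung with low modes and the molar standard state, the same zero gives an 18.9 kcal/mol barrier at ωB97M-V/def2-TZVP//B3LYP-D3(BJ)/def2-SVP in the gas phase, in free energy (low modes after Grimme, 1 M), above the complex of the two partners.

Where does the step lead? The path ends with a -21.4 kcal/mol reaction energy at ωB97M-V/def2-TZVP//B3LYP-D3(BJ)/def2-SVP in the gas phase, in electronic energy, between the minima at the two ends of the path. The same path also carries a -12.9 kcal/mol reaction energy at B3LYP-D3(BJ)/def2-SVP in the gas phase, in electronic energy, between the minima at the two ends of the path. The final entry is a -31.7 kcal/mol reaction energy at ωB97M-V/def2-TZVP//B3LYP-D3(BJ)/def2-SVP in the gas phase, in electronic energy, between the separate, relaxed molecules of the two sides. The blind forecast of -30.0 kcal/mol for the reaction energy in electronic energy between the separate, relaxed molecules of the two sides at ωB97M-V/def2-TZVP//B3LYP-D3(BJ)/def2-SVP in the gas phase came out 1.7 kcal/mol too high, which counts as a hit.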